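Look at the two ethers as drawn, `[CH2:5]=[CH:7][O:9][CH2:2][C:8](=[CH2:1])CO` and `[CH2:5]=[CH:7][O:9][CH2:2][C:8](=[CH2:1])Oc1ccccc1`. In both, O9 carries C7, which is double-bonded to C5, and a methylene carbon, C2, links O9 to C8. C8 in turn is double-bonded to C1. Which bonds must change? C5-C1 forms and O9-C2 breaks. C7-O9 rises to a double bond, C2-C8 rises to a double bond, C5-C7 drops to a single bond and C8-C1 drops to a single bond. At the transition state the reacting atoms form a ring of six atoms, in a boat shape, in both members.

What differs between the two? Only the group on C8. In the phenoxy member an oxygen is bonded directly to C8, and in the hydroxymethyl member a methylene carbon stands between C8 and the hydroxyl oxygen. So where does the changed group sit? On C8, an end of neither of those two bonds, and next to both C1 and C2.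

What would you guess from the structures alone? The forecaster reasoned that the phenoxy oxygen would push electron density into the allyl portion while the carbon-oxygen bond lengthened. The forecaster also thought that this oxygen would ease the reorganisation of the bonds. The hydroxymethyl group was thought to offer only a weak inductive effect. The forecaster argued that a contact between the hydroxyl hydrogen and O9 would stabilise the hydroxymethyl reactant and raise its barrier. The forecaster expected the phenoxy member to have the lower barrier and guessed at the size of the gap.

Now the energies: barriers are counted from the reactant at its lowest located minimum; unless something else is named they are given in electronic energy, in the gas phase, at ωB97M-V/def2-TZVP//B3LYP-D3(BJ)/def2-SVP. As to which member has which barrier, the blind forecast that the phenoxy member would have the lower barrier does not hold: the barrier in electronic energy above the reactant at its lowest located minimum at ωB97M-V/def2-TZVP//B3LYP-D3(BJ)/def2-SVP in the gas phase for the hydroxymethyl member, 36.8 kcal/mol, is lower than that for the phenoxy member, 38.3 kcal/mol. The blind forecast of 2.0 kcal/mol for the gap by which the phenoxy member would lie below the other, both barriers taken in electronic energy above the reactant at its lowest located minimum at ωB97M-V/def2-TZVP//B3LYP-D3(BJ)/def2-SVP in the gas phase, came out 3.5 kcal/mol too large. Going from the hydroxymethyl member to the phenoxy member, the barrier in electronic energy above the reactant at its lowest located minimum at ωB97M-V/def2-TZVP//B3LYP-D3(BJ)/def2-SVP in the gas phase of the phenoxy member lies 1.5 kcal/mol above that of the hydroxymethyl member.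

Where do you look next? At the transition states, where one convention applies: by bond order is meant the Wiberg bond order in the IAO basis, by charge the IAO charge, at B3LYP-D3(BJ)/def2-SVP. Take the bond that forms at C1, then the one that breaks at C2. For the new bond, C5-C1 at the transition state of the phenoxy member, 2.36 Å, is shorter than that bond at the transition state of the hydroxymethyl member, 2.45 Å. And the bond that breaks? O9-C2 at the transition state of the phenoxy member, 1.92 Å, is shorter than that bond at the transition state of the hydroxymethyl member, 1.99 Å. What charge sits on C1? The charge on C1 at the transition state of the hydroxymethyl member, -0.22 e, is more positive than that at the transition state of the phenoxy member, -0.25 e. And on C2? The charge on C2 at the transition state of the hydroxymethyl member, -0.12 e, is more positive than that at the transition state of the phenoxy member, -0.16 e. The two members are about the same in the charge on C5 and the charge on O9, all at the transition state.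

How evenly do the bonds change within each member? O9-C2 is further along than C5-C1 at the transition state of the hydroxymethyl member, and O9-C2 is further along than C5-C1 at the transition state of the phenoxy member. The transition state is central in both members. And where does the step end? The reaction energy in electronic energy between the separate, relaxed molecules of the two sides at ωB97M-V/def2-TZVP//B3LYP-D3(BJ)/def2-SVP in the gas phase for the hydroxymethyl member, -19.1 kcal/mol, and that for the phenoxy member, -19.0 kcal/mol, are about the same.

Does the C5-C1 distance at the transition state go along with the barrier in this pair?

In this pair the lower barrier in electronic energy above the reactant at its lowest located minimum at ωB97M-V/def2-TZVP//B3LYP-D3(BJ)/def2-SVP in the gas phase goes with the longer C5-C1 distance at the transition state.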